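On the reactant side stand two open chains, drawn with their labels in the whole reaction `COC/[CH:3]=[CH:9]/[CH:7]=[CH2:6].C=C[CH:4]=[O:2]>>C=C[C@@H:4]1[C@H:3](COC)[CH:9]=[CH:7][CH2:6][O:2]1`. Of the two chains, partner A is `[CH2:6]=[CH:7]/[CH:9]=[CH:3]/COC`, which bears C3, C6, C7 and C9, and partner B is `C=C[CH:4]=[O:2]`, which bears O2 and C4. Partner A is a conjugated diene with a methoxymethyl group at one end; partner B is an aldehyde whose carbonyl group carries a vinyl group. Two bonds form, C3-C4 and C6-O2, and the product is a six-membered ring holding one oxygen. In the calculation, where the path begins, the two partners lie side by side in one complex.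

Atom by atom, the IAO charge, at B3LYP-D3(BJ)/def2-SVP, in e at the reactant end of the path, then at the transition state, then at the product end: C3 -0.13, -0.14, -0.12; C9 -0.13, -0.11, -0.15; C7 -0.14, -0.18, -0.16; C6 -0.27, -0.11, -0.04; C4 0.25, 0.14, 0.09; O2 -0.40, -0.42, -0.40.

C4 is the carbonyl carbon of partner B, with the vinyl group on one side and O2 on the other; among the labelled atoms C4 has become more negative by 0.11 e on the way to the transition state, more than any other. C6 is the unsubstituted methylene end of the diene, joined only to C7 in the drawing, and the largest shift toward positive charge among the labelled atoms on the way to the transition state is C6's: 0.16 e.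

Again reactant end, transition state, product end of the path: the Wiberg orders (IAO basis, at B3LYP-D3(BJ)/def2-SVP) of the bonds that change: C3-C4 0.00, 0.40, 0.96; C6-O2 0.01, 0.44, 0.98; C9-C7 1.10, 1.45, 1.91; C3-C9 1.84, 1.40, 1.01; C7-C6 1.90, 1.40, 1.02; C4-O2 1.85, 1.39, 0.94.

C6-O2 makes up 53% of the stretching of the two forming bonds in the transition state's imaginary mode (535i cm-1): the largest share. The diene has four carbons in the reacting ring of six atoms at the endo transition state, the carbonyl group has two atoms, and to reach its shape at the transition state partner A needs 29.8 kcal/mol of electronic energy and partner B 11.7 kcal/mol at B3LYP-D3(BJ)/def2-SVP in the gas phase: the larger part of the distortion is partner A's. Against that cost the computed structure shows an electronic interaction energy of -21.5 kcal/mol between the two distorted partners at the transition state at B3LYP-D3(BJ)/def2-SVP in the gas phase.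

Reactant end of the path, transition state, product end: in that order, the sum of the Wiberg orders of the changing bonds that end at one atom: C4 (C3-C4 and C4-O2): 1.85, 1.79, 1.90, the transition state's neither the lowest nor the highest of the three by as much as 0.10; C6 (C6-O2 and C7-C6): 1.91, 1.84, 2.00, the transition state's neither the lowest nor the highest of the three by as much as 0.10.

For the ring closure at C3-C4 and C6-O2 the calculation gives a 25.8 kcal/mol barrier in electronic energy above the separated molecules at ωB97M-V/def2-TZVP//B3LYP-D3(BJ)/def2-SVP in the gas phase.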